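The question is which bonds change in the step `N/[CH:3]=[C:7](/N)C[C:9](=O)[OH:4]>>N[CH:3]([OH:4])[C:7]1(N)C[C:9]1=O`, and what each reacting atom bears at either end of it. As drawn, C3 carries an amino group and one hydrogen and is doubly bonded to C7; C7 carries a second amino group and a methylene carbon, and that methylene carbon links it to C9, the carbon of a carboxylic acid group whose hydroxyl oxygen is O4. In this step, as in every member of its class, a carbon-carbon bond forms, a carbon-oxygen bond forms, a carbon-oxygen bond breaks and a carbon-carbon double bond becomes a single bond; the members are steps that start from one molecule, all from a public data set and recomputed here. Membership goes by the changing bonds and by which of them share an atom, not by what else the molecule bears; the largest member has 10 non-hydrogen atoms. The reactant is an open chain of four carbons: C3, C7, the methylene carbon and C9. The oxygen O4 parts from C9 and joins the far end of the double bond: C9-O4 breaks and C3-O4 forms. C9 takes C7 as its new partner: C9-C7 forms. C7-C3 drops to a single bond. At the saddle point, C3, C7, C9 and O4 form a ring of four atoms. What is new in the product is a three-membered ring of C7, the methylene carbon and C9: C9 is now a ketone carbon in that ring, C7 a ring carbon bearing an amino group and C3, and C3, outside the ring, bears an amino group, the hydroxyl group of O4 and one hydrogen. The two barriers are taken from the minimum at the reactant end of the path; one level serves throughout, B3LYP-D3(BJ)/def2-SVP in the gas phase, for geometries and harmonic frequencies too; in this class one molecule passes through the saddle point. Vibrations keep half a quantum each even at absolute zero: the zero-point energy; its change on the way to the saddle point goes into the barrier. With zero-point energy the barrier of this step reads 76.6 kcal/mol, in electronic energy 78.7 kcal/mol: they differ by the correction, -2.1 kcal/mol. In the 120 steps counted for this class the median correction is -2.5 kcal/mol, four in five from -3.4 kcal/mol to -1.7 kcal/mol; this step's correction lies inside that range. An estimate for a further step of the class: its electronic barrier with 2.5 kcal/mol taken off, give or take 0.9 kcal/mol; at least four counted steps in five bear that out. Tried on this step: 78.7 kcal/mol with 2.5 kcal/mol taken off comes to 76.2 kcal/mol; the calculation gives 76.6 kcal/mol: 0.4 kcal/mol off, inside the margin.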